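The forecaster thought first about which group must move between the two structures. The reaction as drawn is `[H]/N=[C:2](/[CH:1]=[N:8]\[H])[NH2:9]>>N=[C:2]=[CH:1][NH:8][NH2:9]`. N9 is bonded to C2 on the left and to N8 on the right. C2-N9 breaks and N9-N8 forms. C2-C1 rises to a double bond and C1-N8 drops to a single bond. The forecaster pictured the amino group N9 crossing from C2 to N8 through a ring of four atoms: C2, C1, N8 and N9.

How hard should that crossing be? The forecaster judged a shift of this kind across three atoms to be electronically disfavoured. The pi system should twist as N9 bridges the two ends. Nothing in the structure would assist the shift. The forecaster reasoned that the product trades a strong carbon-nitrogen bond for a weaker nitrogen-nitrogen bond. Its cumulated double bond should also be less stabilised than the conjugated reactant. The forecaster concluded that the step should be uphill and put a figure on its barrier.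

What should the saddle point look like? The forecaster reasoned that an uphill product should pull the transition state toward its own shape. C2-N9 should then be largely broken, stretched past its reactant length. N9-N8 should be only partly made, and it should be the shorter of the two. The forecaster argued that a forming nitrogen-nitrogen bond is intrinsically shorter. The forecaster concluded that the transition state would be late.

What separates the two ends of the path in the calculation? What follows is electronic energy at M06-2X/def2-TZVP on geometries from B3LYP-D3(BJ)/def2-SVP in the gas phase wherever nothing else is named, with each barrier counted from the minimum at the reactant end of the path. The computed step comes with a reaction energy of 46.8 kcal/mol in electronic energy between the minima at the two ends of the path at M06-2X/def2-TZVP//B3LYP-D3(BJ)/def2-SVP in the gas phase. The path has a single stage.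

How high is the climb along that path? The calculation gives a barrier of 99.8 kcal/mol in electronic energy above the minimum at the reactant end of the path at M06-2X/def2-TZVP//B3LYP-D3(BJ)/def2-SVP in the gas phase. The blind forecast of 58.0 kcal/mol for the barrier in electronic energy above the minimum at the reactant end of the path at M06-2X/def2-TZVP//B3LYP-D3(BJ)/def2-SVP in the gas phase came out 41.8 kcal/mol too low.

How long is the forming bond at the saddle point? The product structure has an N9-N8 distance of 1.41 Å at the product end of the path. The optimised saddle point has an N9-N8 distance of 1.73 Å at the transition state. The forecast of 1.85 Å for N9-N8 came out 0.12 Å too long, which counts as a hit.

And the breaking bond? The reactant has a C2-N9 distance of 1.38 Å at the reactant end of the path. The saddle point shows a C2-N9 distance of 1.59 Å at the transition state. The forecast of 2.05 Å for C2-N9 came out 0.46 Å too long. The guess that N9-N8 would be the shorter of the two bonds at the saddle point does not hold.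

Where does the charge go on the two nitrogens that trade the bond? Bond orders are Wiberg bond orders in the IAO basis and charges are IAO charges, at B3LYP-D3(BJ)/def2-SVP. The reactant end has -0.50 e on N9 at the reactant end of the path beside -0.39 e on N8. The saddle point has -0.32 e on N9 at the transition state beside -0.26 e on N8.

How far have the bonds come at that point? The saddle point carries N9-N8 with a bond order of 0.73 and C2-N9 with a bond order of 0.79. Around C1 the same structure has C2-C1 with a bond order of 1.35 and C1-N8 with a bond order of 1.18. N9-N8 has covered 70% of the way to its product bond order, and C2-N9 has covered 32% of the way to its product bond order. N9-N8 is further along than C2-N9 at the transition state. On average the two forming and breaking bonds stand at 51% of their change in bond order at the transition state, with a synchronicity of 0.62 at the transition state. The blind forecast that the transition state would be late does not hold: the saddle point is central.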